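`O=[C:4]1[CH:6]=[C:1](C(F)(F)F)[C@@H:2]1C1CC1`

Notes on this one, straight off the drawing. The reacting carbons carry two groups: a trifluoromethyl group on C1 and a cyclopropyl group on C2, and C2 also has one hydrogen. C6 carries one hydrogen. C4 is the carbonyl carbon, and its oxygen is the one atom it has outside the ring.

The reactant is `O=[C:4]1[CH:6]=[C:1](C(F)(F)F)[C@@H:2]1C1CC1`. Its main ring has four members, all carbon. Going round it: C4, C6, C1, C2, and back to C4, with the one ring double bond between C6 and C1. So the cyclopropyl-bearing carbon C2 stands directly next to the carbonyl carbon C4 on one side and next to the trifluoromethyl-bearing carbon C1 on the other. C2 is also the one stereocentre in the drawing.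

Now the change itself. The ring opens at a single place: C4-C2 breaks. No bond forms between atoms that were apart. The three other ring bonds stay, with their orders changed: C4-C6 rises to a double bond, C1-C2 rises to a double bond, and C6-C1 drops to a single bond.

That gives `O=[C:4]=[CH:6]/[C:1](C(F)(F)F)=[CH:2]\C1CC1`, an isomer of the reactant and an open chain. Reading along it: oxygen, C4, C6, C1, C2. C4 now has double bonds to both of its neighbours, the oxygen and C6. C6 keeps its hydrogen. The trifluoromethyl group stays on C1, now an interior carbon of the chain. C2 sits at the end of the chain with its hydrogen and its cyclopropyl group, and it is a doubly bonded carbon now, with the stereocentre gone. The fluorines and the three-membered ring come through as drawn.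

This reaction's class has a card, which rests on 42 reactions of our own computing; each is, as drawn, an electrocyclic ring opening of a cyclobutenone to a vinylketene, and has a path that joins its two ends; all of them have an alkyl group as their varied group. A barrier counts from the minimum at the reactant end of the path; all energies are electronic, at ωB97M-V/def2-TZVP//B3LYP-D3(BJ)/def2-SVP in the gas phase. Eight of ten barriers of the card lie between 25.0 kcal/mol and 33.3 kcal/mol; the median is 29.1 kcal/mol. How far such an estimate carries, the members show: left out in turn and given the median of the others, they are missed by 2.5 kcal/mol on the mean; for 48% of them the estimate lies within two kcal/mol. Made without this reaction, the estimate is 29.1 kcal/mol. The barrier from the calculation itself is 31.7 kcal/mol. That lies inside the span of the card's middle eight tenths. At 2.6 kcal/mol too low, the estimate's miss is about as large as the card's mean error of 2.5 kcal/mol. At the saddle point, C4-C2: between 2.09 Å and 2.19 Å in eight of ten of the card's reactions, 2.12 Å by the card's estimate, 2.10 Å in the calculation. Judged by how far the bond changes have come, the transition state is central.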